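`O=c1o[cH:7][cH:6][cH:4][cH:3]1.N#Cc1cccc([CH:9]=[CH2:8])c1>>N#Cc1cccc([C@H:9]2[C@H:7]3OC(=O)[C@H:3]([CH:4]=[CH:6]3)[CH2:8]2)c1`

`O=c1o[cH:7][cH:6][cH:4][cH:3]1.C1CC1[CH:9]=[CH2:8]>>O=C1O[C@H:7]2[CH:6]=[CH:4][C@@H:3]1[CH2:8][C@H:9]2C1CC1`

The two reactions drawn here belong to one class: read from left to right, each is a Diels-Alder reaction of a 2-pyrone with an alkene.

Both the 3-cyanophenyl member and the cyclopropyl member start from the same pyrone, a six-membered ring of five carbons and one oxygen, with a carbonyl oxygen outside the ring on the carbon next to the ring oxygen. Four labelled carbons of this ring make up the diene: C7 is bonded to the ring oxygen, C3 is bonded to the carbonyl carbon, and C4 and C6 stand between them. In both members the alkene is a vinyl unit with a terminal methylene carbon, C8, and an inner carbon, C9. Two bonds form, C3-C8 and C7-C9, and no bond breaks. C3-C4 drops to a single bond, C6-C7 drops to a single bond, C8-C9 drops to a single bond, and C4-C6 rises to a double bond. The one group that is changed stands directly on C9, an atom that gains a bond. In the 3-cyanophenyl member it is a benzene ring bonded to C9, with its cyano group in the meta position and further off from the reacting atoms. In the cyclopropyl member it is a cyclopropyl ring bonded to C9 through one of its carbons. Each product is a bridged bicycle with C3 and C7 as bridgeheads. Three bridges link them: the ester unit, C4 and C6 with their double bond, and C8 and C9 with the group on C9.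

Gaps of 1.0 kcal/mol or less are left uncalled; each structure is the one optimised at B3LYP-D3(BJ)/def2-SVP, whatever the level of its energy; either member's barrier starts from the separated molecules; every barrier below is an electronic energy in the gas phase.

The 3-cyanophenyl member's barrier stands at 26.1 kcal/mol and the cyclopropyl member's at 27.6 kcal/mol at B3LYP/def2-SVP, a gap of 1.5 kcal/mol with the 3-cyanophenyl member as the lower.

At B3LYP-D3(BJ)/def2-SVP the calculation gives 14.7 kcal/mol for the 3-cyanophenyl member and 17.6 kcal/mol for the cyclopropyl member; the gap is 2.9 kcal/mol, and the lower barrier is the 3-cyanophenyl member's.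

The change from B3LYP/def2-SVP to B3LYP-D3(BJ)/def2-SVP moves the 3-cyanophenyl member's barrier by -11.4 kcal/mol and the cyclopropyl member's by -10.0 kcal/mol; the gap between the two, counted as the cyclopropyl member's barrier less the 3-cyanophenyl member's, changes from +1.5 kcal/mol to +2.9 kcal/mol, by 1.4 kcal/mol.

Taking the counted pairs of the class together, 168 pairs of 123 reactions, the median size of a barrier's move is 11.0 kcal/mol, that of a gap's move 0.8 kcal/mol; 1.3 kcal/mol or less is the move of eight gaps in ten; 115 of the pairs have a gap that is called at B3LYP/def2-SVP: at B3LYP-D3(BJ)/def2-SVP the order is kept in 100 of these, turned round in 1 and too close to call in 14; the class's count takes in this pair too.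

When a further pair of the class is taken up, the gap at B3LYP/def2-SVP carries over to B3LYP-D3(BJ)/def2-SVP as it is, within 1.3 kcal/mol in eight cases of ten; the barriers themselves move at least twice as far: 11.0 kcal/mol in the median against 0.8 kcal/mol; the 1.3 kcal/mol comes from the spread of the gaps' moves and says nothing of the error of either level.

Worked on this pair: a move of 1.4 kcal/mol, beyond the allowance of 1.3 kcal/mol; and the order stands: the lower barrier is the 3-cyanophenyl member's at B3LYP/def2-SVP and at B3LYP-D3(BJ)/def2-SVP.

How often such an estimate holds was counted on some computed cases of the class; for further cases it may hold less often.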